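Here is the step on the board: `c1(nc2c(n[c:1]1[Cl:4])cc(cc2)Cl)SC.c1[c:3](cccc1)[O-:7]>>c1(ccc2c(n[c:1]([O:7][c:3]3ccccc3)c(SC)n2)c1)Cl.[Cl-:4]`. At first sight the forecaster thought that the fused ring should be strongly electron-accepting. The forecaster reasoned that its two nitrogens could take up the negative charge pushed in by the nucleophile, above all the nitrogen next to C1. It thought that the chlorine on the benzo ring would add a further pull. The forecaster reasoned that phenoxide kept its charge well, so C1-O7 should be stretched at the top of the barrier. In the forecaster's view chloride should be a good leaving group, and C1-Cl4 should be stretched at that point as well. The forecaster assumed that the two partners would be bound to each other before the attack, with contacts between the phenoxide and the ring hydrogens. It reasoned that some of that binding would have to be given up. It expected the activated ring to lower the cost. The forecaster judged the barrier from these two effects.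

Now we read the drawing for ourselves. The step is an attack by an anionic nucleophile at an aromatic carbon that carries a halogen. In the reactant Cl4 sits on C1 and O7 carries the negative charge; in the product O7 is bonded to C1 and Cl4 is chloride. C1 is a ring carbon between a ring nitrogen and the carbon that carries the methylthio group. C1-O7 forms and C1-Cl4 breaks.

We need energies now. Gas-phase electronic energy is meant, measured from the complex of the two partners. Structures and energies were obtained with OrbMol v2, which is a neural network potential. How high is the climb? The calculation yields a barrier of 7.0 kcal/mol. The blind forecast of 11.0 kcal/mol for the barrier came out 4.0 kcal/mol too high. Across the step we have a reaction energy of -26.6 kcal/mol, from start to end of the path, the products lying together as one complex. Just one starting arrangement and conformer of the partners was followed.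

Next we turn to the bonds themselves. GFN2-xTB supplied charges and Wiberg bond orders. We write three entries on the board: C1-O7 with a bond order of 0.45 at the transition state, C1-Cl4 with a bond order of 0.89 and C3-O7 with a bond order of 1.17. For the bond that forms we put down C1-O7 measuring 1.35 Å at the product end of the path, and beside it C1-O7 measuring 1.83 Å at the saddle. The guess of 1.87 Å for C1-O7 came out 0.04 Å too long. The bond that breaks gets the same treatment, with a C1-Cl4 length of 1.74 Å at the path's reactant end, and beside it C1-Cl4 measuring 1.79 Å in the transition structure. The forecast of 2.02 Å for C1-Cl4 proved 0.23 Å too long. The potential approximates ωB97M-V/def2-TZVPD. To agree with DFT on similar steps, the energy of the saddle point was lowered by three tenths of a kcal/mol.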